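How high is the barrier of this step, and how much does that number depend on the level of theory?

Let us begin with the structures: `CC(C)/[CH:3]=[S+:9]/[O-:8].Brc1ccc([CH:1]=[CH2:2])cc1>>CC(C)[C@@H:3]1[S:9][O:8][C@@H:1](c2ccc(Br)cc2)[CH2:2]1`. On the left, C3 carries an isopropyl group and one hydrogen, and it is double-bonded to S9. S9 bears a positive formal charge and holds O8, which bears a negative formal charge. In the alkene, C1 carries a phenyl ring with bromine para to the alkene, and C2 is a methylene end. Two bonds form, C3-C2 and O8-C1. C3-S9 drops to a single bond, and C2-C1 drops to a single bond. On the right stands a five-membered ring of C3, S9, O8, C1 and C2, with no formal charges left.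

As drawn, from left to right, this step is a 1,3-dipolar cycloaddition of a sulfine (a thiocarbonyl oxide) to an alkene.

At the transition state the reacting atoms form a ring of five atoms, and its shape is exo. The saddle point and the minima on both sides were optimised at B3LYP-D3(BJ)/def2-SVP, and every other level here is a single point on those geometries. Two questions are now open. How high is the barrier at the geometry's own level? And what does each other level give for the same structures?

For all the energies here, barriers are counted from the separated molecules; unless something else is named they are given in electronic energy, in the gas phase, at B3LYP-D3(BJ)/def2-SVP. The calculation gives a barrier of 6.0 kcal/mol in electronic energy above the separated molecules at B3LYP-D3(BJ)/def2-SVP in the gas phase. Now we change the basis set. One single point yields a barrier of 6.5 kcal/mol in electronic energy above the separated molecules at B3LYP-D3(BJ)/6-31G(d)//B3LYP-D3(BJ)/def2-SVP in the gas phase. A second one yields a barrier of 13.6 kcal/mol in electronic energy above the separated molecules at B3LYP-D3(BJ)/def2-TZVP//B3LYP-D3(BJ)/def2-SVP in the gas phase. Now we change the functional and stay on the basis set of the geometry. Here we find a barrier of 5.7 kcal/mol in electronic energy above the separated molecules at PBE0-D3(BJ)/def2-SVP//B3LYP-D3(BJ)/def2-SVP in the gas phase. Beside it stands a barrier of 11.4 kcal/mol in electronic energy above the separated molecules at ωB97X-D/def2-SVP//B3LYP-D3(BJ)/def2-SVP in the gas phase.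

What about the product side? The geometry's own level carries a reaction energy in electronic energy between the separate, relaxed molecules of the two sides at B3LYP-D3(BJ)/def2-SVP in the gas phase that comes to -43.7 kcal/mol. Next comes a reaction energy in electronic energy between the separate, relaxed molecules of the two sides at B3LYP-D3(BJ)/6-31G(d)//B3LYP-D3(BJ)/def2-SVP in the gas phase that comes to -42.5 kcal/mol. Then there is a reaction energy in electronic energy between the separate, relaxed molecules of the two sides at B3LYP-D3(BJ)/def2-TZVP//B3LYP-D3(BJ)/def2-SVP in the gas phase that comes to -25.4 kcal/mol. The other two functionals give a reaction energy in electronic energy between the separate, relaxed molecules of the two sides at PBE0-D3(BJ)/def2-SVP//B3LYP-D3(BJ)/def2-SVP in the gas phase that comes to -51.1 kcal/mol. Beside it stands a reaction energy in electronic energy between the separate, relaxed molecules of the two sides at ωB97X-D/def2-SVP//B3LYP-D3(BJ)/def2-SVP in the gas phase that comes to -49.7 kcal/mol.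

How far does each barrier stand from the one at the geometry's own level? Take the same order again, basis sets and then functionals. For the first basis set, in electronic energy in the gas phase, the change from B3LYP-D3(BJ)/def2-SVP to B3LYP-D3(BJ)/6-31G(d)//B3LYP-D3(BJ)/def2-SVP moves the barrier, counted from the separated molecules, by 0.5 kcal/mol, which counts as about the same. For the second, in electronic energy in the gas phase, the change from B3LYP-D3(BJ)/def2-SVP to B3LYP-D3(BJ)/def2-TZVP//B3LYP-D3(BJ)/def2-SVP raises the barrier, counted from the separated molecules, by 7.7 kcal/mol. Among the functionals, in electronic energy in the gas phase, the change from B3LYP-D3(BJ)/def2-SVP to PBE0-D3(BJ)/def2-SVP//B3LYP-D3(BJ)/def2-SVP moves the barrier, counted from the separated molecules, by 0.2 kcal/mol, which counts as about the same. Finally, in electronic energy in the gas phase, the change from B3LYP-D3(BJ)/def2-SVP to ωB97X-D/def2-SVP//B3LYP-D3(BJ)/def2-SVP raises the barrier, counted from the separated molecules, by 5.4 kcal/mol.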